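Look at the two reactants as drawn, `C[NH:1][N:7](C)[CH:5]=O` and `C[N:7]([CH:5]=O)[NH:1]N`. In each, N7 carries a methyl group and the formyl carbon C5, while N1 carries the hydrogen H1 and one other group. That other group is all that differs: methyl in one member, amino in the other. Where does it sit? Right on N1, a reacting atom, the one that gives up H1.

What has to happen? N1-H1 breaks, C5-H1 forms, N7-C5 breaks and N7-N1 rises to a double bond. At the transition state the reacting atoms form a ring of four atoms. The products are `C=O` with `C/N=N/C` for methyl, and `C=O` with `C/N=N/N` for amino.

From the structures alone, what would you expect of the amino group? The forecaster reasoned that the lone pairs on a chain of three nitrogens would repel one another and weaken N1-H1. The forecaster expected the amino lone pair to conjugate with the forming double bond between N1 and N7. It reasoned that a methyl group would do neither. The forecaster concluded that the amino member would have the lower barrier and guessed a definite size for the gap.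

Barriers are counted from the minimum at the reactant end of the path; unless something else is named they are given in electronic energy, in the gas phase, at ωB97M-V/def2-TZVP//B3LYP-D3(BJ)/def2-SVP. The blind forecast that the amino member would have the lower barrier holds: the barrier in electronic energy above the minimum at the reactant end of the path at ωB97M-V/def2-TZVP//B3LYP-D3(BJ)/def2-SVP in the gas phase for the methyl member, 94.5 kcal/mol, is higher than that for the amino member, 74.1 kcal/mol. As for the size of the gap, the blind forecast of 4.0 kcal/mol for the gap by which the amino member would lie below the other, both barriers taken in electronic energy above the minimum at the reactant end of the path at ωB97M-V/def2-TZVP//B3LYP-D3(BJ)/def2-SVP in the gas phase, came out 16.4 kcal/mol too small. In the calculation, the barrier in electronic energy above the minimum at the reactant end of the path at ωB97M-V/def2-TZVP//B3LYP-D3(BJ)/def2-SVP in the gas phase of the amino member lies 20.4 kcal/mol below that of the methyl member.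

Now open up each transition state. Bond orders are Wiberg bond orders in the IAO basis and charges are IAO charges, at B3LYP-D3(BJ)/def2-SVP. The group stands on N1. The bond to ask about next is N1-H1. How long is it at the saddle point? N1-H1 at the transition state of the amino member, 1.58 Å, is shorter than that bond at the transition state of the methyl member, 1.68 Å. What of the new bond at C5? C5-H1 at the transition state of the amino member, 1.34 Å, is longer than that bond at the transition state of the methyl member, 1.27 Å. And the bond that ties the formyl carbon to N7? N7-C5 at the transition state of the amino member, 1.50 Å, is shorter than that bond at the transition state of the methyl member, 1.60 Å.

Turn to the charges on the reacting atoms, beginning with the two nitrogens. The charge on N1 at the transition state of the amino member, -0.03 e, is more positive than that at the transition state of the methyl member, -0.10 e, and the charge on N7 at the transition state of the methyl member, -0.16 e, is more positive than that at the transition state of the amino member, -0.20 e. At the formyl carbon, the charge on C5 at the transition state of the methyl member, 0.17 e, and that at the transition state of the amino member, 0.17 e, are about the same.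

How evenly do the bonds change within each member? Take methyl: C5-H1 is further along than N7-C5 at the transition state of the methyl member, and N1-H1 is further along than N7-C5 at the transition state of the methyl member. Now amino: at the transition state of the amino member, C5-H1 is further along than N7-C5, and at the transition state of the amino member, N1-H1 is further along than N7-C5. Where along the path does each saddle point stand? The transition state of the methyl member is late, while the transition state of the amino member is central.

Where does each step end? The reaction energy in electronic energy between the minima at the two ends of the path at ωB97M-V/def2-TZVP//B3LYP-D3(BJ)/def2-SVP in the gas phase for the methyl member, 33.7 kcal/mol, is higher than that for the amino member, 20.3 kcal/mol.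

Does the C5-H1 distance at the transition state go along with the barrier here?

In this pair the lower barrier in electronic energy above the minimum at the reactant end of the path at ωB97M-V/def2-TZVP//B3LYP-D3(BJ)/def2-SVP in the gas phase goes with the longer C5-H1 distance at the transition state.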